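`[N-:9]=[N+:1]=[O:3].CC(C)(C)[CH:8]=[CH2:7]>>CC(C)(C)[C@H:8]1[O:3][N:1]=[N:9][CH2:7]1`

`[N-:9]=[N+:1]=[O:3].COC(OC)[CH:8]=[CH2:7]>>COC(OC)[C@H:8]1[O:3][N:1]=[N:9][CH2:7]1`

The pair shown is made of two reactions of a single class: each time, from left to right as drawn, a 1,3-dipolar cycloaddition of nitrous oxide to an alkene.

The single change between the two reactions is the group on C8: the tert-butyl member has a tert-butyl group there, a carbon bearing three methyl groups, and the dimethoxymethyl member has a dimethoxymethyl group, a carbon bearing one hydrogen and two methoxy groups. On the left-hand side of each reaction stand two separate molecules: nitrous oxide, the open chain N9, N1, O3 with a formal negative charge on N9 and a formal positive charge on N1, and an alkene whose double bond joins C8 to the terminal methylene carbon C7. On the right-hand side stands one neutral molecule, with a ring of five atoms running O3, N1, N9, C7, C8. Two bonds are new on that side: O3-C8 forms and N9-C7 forms. C8-C7 drops to a single bond, O3-N1 drops to a single bond, and the two formal charges are gone. On the left-hand side the group sits directly on C8, an alkene carbon; on the right-hand side it sits directly on C8 as a ring carbon, bonded to O3 and C7. The two oxygen atoms of the dimethoxymethyl group stand one carbon further off from C8.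

The reaction energies compared come from the single level B3LYP-D3(BJ)/def2-SVP, for the gas phase; the same structures, optimised at B3LYP-D3(BJ)/def2-SVP, are used for both kinds of energy, and the harmonic frequencies come from that level; reaction energies are ranked with their signs, the more negative being the lower, and not ranked at 1.0 kcal/mol or less apart; for both members the reaction energy is taken between the separate, relaxed molecules of the two sides, right-hand side less left-hand side; the conditions behind a free energy are an ideal gas at 1 atm for each molecule, and 298.15 K; both reactions join two molecules into one; the entropy lost with the free motion of two molecules enters only the free energy, with a plus sign.

For the reaction energy in electronic energy the calculation returns -10.6 kcal/mol for the tert-butyl member and -12.0 kcal/mol for the dimethoxymethyl member: the dimethoxymethyl member is lower in reaction energy by 1.4 kcal/mol.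

In free energy the reaction energy of the tert-butyl member is 4.0 kcal/mol and that of the dimethoxymethyl member 2.4 kcal/mol; the dimethoxymethyl member's reaction energy is the lower of the two, by 1.6 kcal/mol.

The difference, the dimethoxymethyl member's reaction energy less the tert-butyl member's, is what a formal exchange would cost or give: the dimethoxymethyl member's reaction forwards together with the tert-butyl member's backwards.

Between electronic energy and free energy the shifts in reaction energy are +14.6 kcal/mol for the tert-butyl member, +14.4 kcal/mol for the dimethoxymethyl member; the difference between the two changes by 0.2 kcal/mol, from -1.4 kcal/mol to -1.6 kcal/mol.

The count for this class covers 242 pairs built from 211 reactions: a pair's difference changes by a median of 0.4 kcal/mol, against 14.5 kcal/mol for a reaction energy alone, both as sizes; in eight pairs out of ten the change is 0.9 kcal/mol or less; a lower member is named in electronic energy in 177 pairs; in free energy that member stays lower in 162, gives way in none, and the call is too close in 15; this pair was itself counted for the class.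

If a further pair from the class is to be judged, carry the difference in electronic energy over unchanged; eight times out of ten the difference in free energy lies within 0.9 kcal/mol of that; in 162 of the 177 ranked pairs the lower member stays the same; one reaction energy alone shifts by 14.5 kcal/mol in the median, at least double the 0.4 kcal/mol of a difference; whether the harmonic treatment is right in itself, these counts do not say.

For this pair the rule is off by 0.2 kcal/mol, a miss within the 0.9 kcal/mol that covers eight pairs in ten; and the dimethoxymethyl member keeps the lower reaction energy from electronic energy to free energy.

How often such an estimate holds was counted on some computed cases of the class; for further cases it may hold less often.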